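When one group on a ketene is exchanged, which computed quantity goes along with the barrier for its addition to an aldehyde?

The case has four members, named chloro, methyl, fluoro and bromo after the group that varies. The partner is the same in all of them: the aldehyde `O=CC(F)(F)F`, which bears a trifluoromethyl group on its carbonyl carbon. The chloro member serves as the drawn example, and the atom numbers carry over to the other three: `O=[C:7]=[CH:8]Cl.FC(F)(F)[CH:1]=[O:5]>>O=[C:7]1[C@H:8](Cl)[C@H:1](C(F)(F)F)[O:5]1`. Its product, `O=C1O[C@@H](C(F)(F)F)[C@H]1Cl`, is a four-membered ring of three carbons and one oxygen.

Reading the labels, two bonds form in this one step. C8-C1 is a new bond that joins the end carbon of the ketene to the carbonyl carbon of the aldehyde. C7-O5 is a new bond that joins the central carbon of the ketene to the aldehyde oxygen. Those two connections close the ring. Meanwhile C8-C7 drops to a single bond, and C1-O5 drops to a single bond. Neither of these two bonds disappears: each stays as a side of the new ring. The other oxygen remains on C7 and becomes the carbonyl oxygen of the product.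

What differs from member to member is the group on C8. The ketenes are `O=[C:7]=[CH:8]Cl` with chlorine, `C[CH:8]=[C:7]=O` with a methyl group, `O=[C:7]=[CH:8]F` with fluorine and `O=[C:7]=[CH:8]Br` with bromine. Besides that group, C8 carries one hydrogen in every member. The varied group therefore sits directly on an atom that takes up a new bond, and it is attached next to C7. In the product it stands on the ring carbon between the carbonyl carbon and C1, the carbon that bears the trifluoromethyl group. As drawn, the members fall into two groups. In the chloro, fluoro and bromo members a halogen is attached to C8, and in the methyl member a carbon is attached there. The set of reacting atoms is the same throughout, and so is the ring that closes.

The drawings fix the atoms and the groups; they give no height for any barrier. Three questions are open at this point. How high does the barrier stand in each member? Does the reaction energy go along with it? And at the transition state, how far have the two new bonds come, and at what distances?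

The energies enter here, and for all of them barriers are counted from the separated molecules; unless something else is named they are given in electronic energy, in the gas phase, at ωB97M-V/def2-TZVP//B3LYP-D3(BJ)/def2-SVP. Two pairs cover the four members. Two of the halogens make up the opening pair: the barrier in electronic energy above the separated molecules at ωB97M-V/def2-TZVP//B3LYP-D3(BJ)/def2-SVP in the gas phase for the bromo member, 16.7 kcal/mol, is higher than that for the fluoro member, 11.7 kcal/mol. The remaining halogen stands beside the one member with a carbon on the varied position: the barrier in electronic energy above the separated molecules at ωB97M-V/def2-TZVP//B3LYP-D3(BJ)/def2-SVP in the gas phase for the chloro member, 16.2 kcal/mol, is lower than that for the methyl member, 17.7 kcal/mol. Across the four, the calculation spans a range of 6.0 kcal/mol between the lowest and the highest value of the barrier in electronic energy above the separated molecules at ωB97M-V/def2-TZVP//B3LYP-D3(BJ)/def2-SVP in the gas phase in the series.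

Now the reaction energy, a quantity that belongs to the two ends of the step alone and says nothing of the saddle point between them. In rising order of the reaction energy in electronic energy between the separate, relaxed molecules of the two sides at ωB97M-V/def2-TZVP//B3LYP-D3(BJ)/def2-SVP in the gas phase: the fluoro member, -48.0 kcal/mol; the chloro member, -40.4 kcal/mol, and the methyl member, -40.0 kcal/mol, about the same; the bromo member, -38.8 kcal/mol.

The transition state itself comes next, the one point on the path where the two new bonds can be compared while they are still forming. Bond orders are Wiberg bond orders in the IAO basis, at B3LYP-D3(BJ)/def2-SVP. As to its place on the path, the transition state is early in all four members. Which of the two new bonds has come further in each member? In the one member without a halogen, C8-C1 stands at 44% of its change in bond order at the transition state of the methyl member, and C7-O5 stands at 20% of its change in bond order. Put as a plain statement, at the transition state of the methyl member, C8-C1 is further along than C7-O5. Turning to the heaviest halogen, C8-C1 stands at 40% of its change in bond order at the transition state of the bromo member, while C7-O5 stands at 21% of its change in bond order. Here too the calculation finds that at the transition state of the bromo member, C8-C1 is further along than C7-O5. On the chloro side, C8-C1 stands at 36% of its change in bond order at the transition state of the chloro member, and C7-O5 stands at 22% of its change in bond order. The fluoro member remains: C8-C1 stands at 30% of its change in bond order at the transition state of the fluoro member, and C7-O5 stands at 21% of its change in bond order.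

Distances give a second view of the two new bonds at the same point of the path, and they are the plainest geometric measure that the optimised structures offer. The bond that closes onto oxygen can be taken up now. In rising order of the length of C7-O5 at the transition state: the chloro member, 2.09 Å, and the fluoro member, 2.10 Å, and the bromo member, 2.12 Å, about the same; the methyl member, 2.17 Å. C8 bears the group that varies, and C8-C1 is the new bond at that atom. In rising order of the length of C8-C1 at the transition state: the methyl member, 1.99 Å; the bromo member, 2.06 Å; the chloro member, 2.11 Å; the fluoro member, 2.22 Å.

Does the C8-C1 distance at the transition state go along with the barrier in these four members?

Among the four members, in every pair that differs in both, the lower barrier in electronic energy above the separated molecules at ωB97M-V/def2-TZVP//B3LYP-D3(BJ)/def2-SVP in the gas phase goes with the longer C8-C1 distance at the transition state.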